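The reactant `N=[C:6]=[CH:2]/[N:4]=[N:7]/O` is an open chain. C6 is the middle carbon of a cumulated unit: on one side it is doubly bonded to an unlabelled terminal nitrogen, on the other to C2. C2 carries one hydrogen and is singly bonded to N4. N4 is doubly bonded to N7, and N7 bears a hydroxyl group. In the product `[H]/N=[C:6]1/[N:7](O)[N:4]=[CH:2]1` the same four labelled atoms make up a four-membered ring, the hydroxyl group still sits on N7, and the outer nitrogen remains doubly bonded to C6 outside the ring.

Which bonds must change? N7-C6 forms, joining the two ends of the chain. C2-C6 drops to a single bond, C2-N4 rises to a double bond, and N7-N4 drops to a single bond. At the transition state the reacting atoms form a ring of four atoms.

What would one expect from the structures alone? The forecaster reasoned that a small ring with two nitrogens would be costly to build and that C6 would have to give up its linear arrangement. It reasoned further that the twisting of the chain ends should take the two pi systems out of conjugation. The forecaster thought that attack of N7 on the cumulated carbon could ease the closure somewhat. The forecaster judged the ring to be above the open chain in energy, so it expected a late transition state. Only one bond forms, so the forecaster expected a path in one stage, without a hidden intermediate.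

Two conventions are needed to follow the path: energies are given in electronic energy at B3LYP-D3(BJ)/def2-SVP in the gas phase, unless something else is named, and a barrier is counted from the minimum at the reactant end of the path, and bond orders are Wiberg bond orders in the IAO basis.

Where do the chain ends N7 and C6 stand on the way up? In the computed path, 23% into the stretch of the path in which the bonds change, the electronic energy at B3LYP-D3(BJ)/def2-SVP in the gas phase stands at 22.9 kcal/mol above the minimum at the reactant end of the path; N7-C6 is 2.14 Å long (bond order 0.22).

How high is the top? The saddle point corresponds to a 28.7 kcal/mol barrier in electronic energy above the minimum at the reactant end of the path at B3LYP-D3(BJ)/def2-SVP in the gas phase. On the same geometries, the second method yields a 29.4 kcal/mol barrier in electronic energy above the minimum at the reactant end of the path at ωB97M-V/def2-TZVP//B3LYP-D3(BJ)/def2-SVP in the gas phase. On the height, the blind forecast of 32.0 kcal/mol for the barrier in electronic energy above the minimum at the reactant end of the path at B3LYP-D3(BJ)/def2-SVP in the gas phase came out 3.3 kcal/mol too high.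

Where on the path does this top lie? The calculation finds that the transition state lies at 52% of the stretch of the path in which the bonds change. The blind forecast that the transition state would be late does not hold: judged by how far the bond changes have come, the transition state is central.

The next thing to look at is the new ring bond on the product side, once the changes are almost complete. There, 99% into the stretch of the path in which the bonds change, the electronic energy at B3LYP-D3(BJ)/def2-SVP in the gas phase stands at 17.8 kcal/mol above the minimum at the reactant end of the path; N7-C6 is 1.52 Å long (bond order 0.90).

Does anything interrupt the course between these points? As for the shape of the path, the blind forecast that the path would run in one stage holds: the path runs in one stage.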